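`c1ccc([N-:3][N+:6]#[CH:2])cc1.N#CC[CH:5]=[CH2:4]`

A phenyl group sits on N3 of `c1ccc([N-:3][N+:6]#[CH:2])cc1`; N3 carries the formal negative charge, its neighbour N6 carries the formal positive charge, and the terminal carbon C2 bears one hydrogen. In `N#CC[CH:5]=[CH2:4]` the alkene carbon C5 bears one hydrogen and a cyanomethyl group, a methylene that links C5 to the cyano group, while C4 is a terminal methylene. The product as drawn is `N#CC[C@H:5]1[CH:2]=[N:6][N:3](c2ccccc2)[CH2:4]1`. The step drawn here, read from left to right, is a 1,3-dipolar cycloaddition of a nitrile imine to an alkene. Two bonds form: C2-C5 joins the terminal carbon of the nitrile imine to the substituted alkene carbon, and N3-C4 joins the nitrogen that bears the phenyl group to the methylene end. C5-C4 drops to a single bond. C2-N6, drawn as a triple bond on the left, stands as a double bond on the right. The product carries no formal charge on N3 or N6. Its five-membered ring consists of C2, N6, N3, C4 and C5, and C5 is a stereocentre, drawn with one defined configuration. The structures are the gas-phase ones throughout, and a solvent model is laid on them in single-point calculations; barriers are told in electronic energy, at B3LYP-D3(BJ)/def2-SVP; each barrier stands above the separated molecules. This step's barrier is 2.4 kcal/mol in the gas phase and 3.7 kcal/mol in a conductor-like polarizable continuum model of toluene, a shift of +1.3 kcal/mol with the change of medium. With 217 steps of this class counted, the barrier shifts by a median of +1.2 kcal/mol, in eight of ten steps by +0.8 kcal/mol to +1.7 kcal/mol; this step is one of the counted; it lies within that span. Should a further step of the class come up, the class's rule gives that step's barrier in the conductor-like model of toluene as the one in the gas phase plus 1.2 kcal/mol; the margin that goes with the estimate is 0.5 kcal/mol, the farthest that the span runs from its median; the margin is as wide as the shift scatters in the class and says nothing of a model's accuracy. Worked through for this step, 2.4 kcal/mol plus 1.2 kcal/mol equals 3.6 kcal/mol, while the conductor-like model of toluene gives 3.7 kcal/mol, and that leaves 0.1 kcal/mol, inside the margin; had nothing been added, 1.3 kcal/mol would lie between the two.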